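What has to happen to the bonds in `C=C[C:6]#[N+:9][O-:7].CC[C:2](C)=[CH2:4]>>C=C[C:6]1=[N:9][O:7][CH2:4][C@:2]1(C)CC`, and how high is the barrier?

Start with the bonds. Two bonds form: C6-C2 joins the carbon of the nitrile oxide to the substituted carbon of the alkene, and O7-C4 joins the oxygen of the nitrile oxide to the methylene end of the alkene. No bond breaks outright. C2-C4 drops to a single bond, and C6-N9 drops to a double bond.

Now take each partner in turn. The nitrile oxide is an open chain: a vinyl group stands on C6, C6 is triply bonded to N9, and N9 is bonded to O7. N9 carries a formal plus charge and O7 a formal minus charge. The alkene has a methyl and an ethyl group on C2 and two hydrogens on C4.

Then read the product. Walk round its ring from C6 to N9, on to O7, to C4, to C2 and back to C6: that makes a ring of five atoms, with one oxygen, one nitrogen and three carbons. N9 and O7 are still neighbours, and neither bears a formal charge. The oxygen end of the chain has gone to the methylene carbon, and the carbon end to the carbon with the two alkyl groups. The vinyl group stays on C6, outside the ring, with its double bond drawn as it was. C2 now holds four different groups: the methyl group, the ethyl group, C4 and C6. The product is drawn with one configuration at that centre.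

All of this belongs to the same step, with a single saddle point, and at that saddle point the reacting atoms form a ring of five atoms. What remains is the height of that saddle point.

Each number in a solvent rests on single points at the gas-phase geometries, in electronic energy at B3LYP-D3(BJ)/def2-SVP, and is set against the gas phase; the barrier is counted from the complex of the two partners; up to 0.5 kcal/mol counts as about the same. For this addition the calculation finds a barrier of 18.9 kcal/mol in the gas phase. For acetonitrile, the conductor-like model raises the barrier by 0.3 kcal/mol; SMD raises it by 0.4 kcal/mol: both count as about the same as in the gas phase. For toluene, the conductor-like model raises the barrier by 0.1 kcal/mol; SMD raises it by 0.6 kcal/mol: the first counts as about the same as in the gas phase. In the conductor-like model the barrier comes out about the same in acetonitrile and in toluene: 0.2 kcal/mol apart. Charges are IAO charges. The labelled atoms as drawn are C6, N9 and O7 of the nitrile oxide and C2 and C4 of the alkene, and the bonds that change at them are C6-C2 and O7-C4, which form, along with C6-N9, C2-C4 and N9-O7. At the transition state the labelled atoms bear 0.23 e less charge, signs aside, than at the reactant end of the path. In every 100 steps computed alike whose labelled atoms bear over 0.10 e less charge, signs aside, at the transition state, acetonitrile in the conductor-like model lowers the barrier in 31, raises it in 33 and leaves it about the same in 36: this step belongs to the 36 with about the same barrier; in SMD acetonitrile leaves this step's barrier about the same.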